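Read the drawing with me: in `CCO[C:6]1=[C:7](OC)[CH2:1][S:5](=O)(=O)[CH2:3]1>>CCO[C:6]([C:7](OC)=[CH2:1])=[CH2:3].O=[S:5]=O`, an ethoxy group sits on C6 and a methoxy group sits on C7. As drawn, from left to right, this step is a cheletropic loss of sulfur dioxide from a 3-sulfolene to a diene.

What is the molecule on the left? It is a ring of five atoms. C6 and C7 are joined by a double bond, C7 carries the methylene carbon C1, and C6 carries the methylene carbon C3. The sulfur S5 closes the ring between C1 and C3, and you see two oxygens on S5, each drawn with a double bond.

What do you find on the right? There are two separate molecules: an open-chain diene whose four carbons run C1, C7, C6, C3, and sulfur dioxide, made up of S5 and its two oxygens.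

Which bonds are gone? C1-S5 breaks, and C3-S5 breaks. Which bonds are new? No two atoms that stand apart on the left are joined on the right. Instead, the carbon skeleton changes its bond pattern: C1-C7 rises to a double bond, C6-C3 rises to a double bond, and C7-C6 drops to a single bond.

What sits on the two carbons that lose sulfur? Each of C1 and C3 carries two hydrogens, on the left and as a methylene end of the diene on the right.

The two levels differ in how the energy is computed, not in the structures: the geometries are those of B3LYP-D3(BJ)/def2-SVP; a reaction energy is the difference between the separate, relaxed molecules of the two sides; the comparison is of electronic energies in the gas phase. This step's reaction energy reads -0.6 kcal/mol at B3LYP-D3(BJ)/def2-SVP and 5.6 kcal/mol at B3LYP-D3(BJ)/def2-TZVP: a shift of +6.2 kcal/mol; the two levels give the reaction energy opposite signs. In this class, with 493 steps counted, the shift has a median of +4.1 kcal/mol, eight of ten from +2.3 kcal/mol to +5.6 kcal/mol; this step, one of those counted, lies over that span. On a further step of the class, its reaction energy at B3LYP-D3(BJ)/def2-SVP plus 4.1 kcal/mol stands for the one at B3LYP-D3(BJ)/def2-TZVP, with a margin of 1.8 kcal/mol, that span's farthest reach from its median; such a margin covers the move from one level to the other and says nothing of the error left at the second. This step by the rule: -0.6 kcal/mol plus 4.1 kcal/mol comes to 3.5 kcal/mol, where B3LYP-D3(BJ)/def2-TZVP gives 5.6 kcal/mol; the two values lie 2.1 kcal/mol apart, outside the margin.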